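How high is the barrier in this molecule? Turn first to the drawing.

`c1c2ccc(C(=O)N([CH2:8][C@@H:2]3[CH2:4][N:5]([CH:7]4Cc5c(cccc5)C4)[CH2:6][CH2:3][CH2:1]3)CCN(C)C)cc2ccc1`

The moving part is the saturated ring C2-C4-N5-C6-C3-C1, which holds N5 as its sole nitrogen. The motion is a piperidine ring leaving its chair. C4 and C6 flank N5, and C7, a ring carbon of an indane, is the third substituent on that nitrogen, leaving it without hydrogen. C8 on C2 leads to an amide nitrogen, which carries a naphthalene carbonyl and a dimethylaminoethyl chain. C1, C3, C4 and C6 carry only hydrogens. OrbMol v2 (a neural network potential) produced both energies and geometries.

The forecaster reasoned that the ring had to pass through a half-chair-like crest, with several ring torsions close to eclipsed, and took a plain nitrogen ring as the baseline for that crest and for the twist-boat beyond it. It judged that the nitrogen, carrying no hydrogen and inverting cheaply, had softer torsions than carbon and trimmed the crest a little. It then noted that the starting chair was not the best chair, for the arm through C8 suffered gauche contacts with the ring and a contact across it, a cost already built into the reference energy. Moving towards the twist-boat turned C8 to a pseudo-equatorial direction and released that cost, it argued, which set both crest and product lower relative to the start than in the unsubstituted ring. The branched indane carbon C7 was expected to keep pointing outward and add little during the twist. The long arm, folded back in the gas phase with the naphthalene amide against the ring, was thought to lose some of that contact on distortion, which offset the relief a little. It therefore committed to a barrier somewhat under the plain ring's and an uphill step overall.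

Now to the calculation, read point by point along the path. The potential was fitted to ωB97M-V in def2-TZVPD. A chair stands at the start and a twist-boat at the end. The chair is the one in which C8 on C2 is axial and C7 on N5 is equatorial. A chair with an axial group need not be the lower of the ring's two chairs. Gas-phase electronic energy is meant, counted from the starting form. The path takes a climb of 12.5 kcal/mol to the saddle point. The path started from a single initial conformer. The guess for the barrier, 9.5 kcal/mol, ended up 3.0 kcal/mol too low. The end lies 6.2 kcal/mol above the start. On the end minus the start the forecaster named 4.0 kcal/mol, which is 2.2 kcal/mol too low. The twist-boat then faces 6.3 kcal/mol for the reverse step. At the top the ring's puckering amplitude comes to 0.56 Å; it is 0.57 Å in the chair and 0.78 Å in the twist-boat. In the chair the angle sum at N5 is about 340°, at the top 346°, in the twist-boat about 340°. The step ends before the other chair, which was left out.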